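Take `CC(C)(N)[N:8]=[C:5]=O.C=[CH:9]C>>C=[C:9](C)[C:5](=O)[NH:8]C(C)(C)N`: you have to make C5-C9 and N8-H9, and you have to break C9-H9. The steps classed with this one are steps that start from two molecules, taken from a public data set and computed anew; they share one pattern of bonds with it: a carbon-carbon bond forms, a hydrogen-nitrogen bond forms, a carbon-hydrogen bond breaks and a carbon-nitrogen double bond becomes a single bond. For the class it counts which bonds change and which of them share an atom, nothing else in the molecules; no member has more than 10 non-hydrogen atoms. What are you looking at on the left? An isocyanate: N8 is double-bonded to C5, and C5 is double-bonded to an oxygen. N8 carries one substituent, a saturated carbon, and that carbon bears two methyl groups and an amino group. As drawn, N8 has no hydrogen of its own, and C5 has none either. The partner is propene. C9 is its middle carbon: a double bond joins it to the methylene end, and it bears a methyl group as well as H9. Which hydrogen moves, then? H9, the one on the doubly bonded carbon C9, and it moves across to N8. And where does C9 attach? To C5, the carbon that stands between N8 and the oxygen. N8-C5 drops to a single bond. At the saddle point, C5, N8, H9 and C9 form a ring of four atoms. What do you have at the end? An amide. C5 bears its oxygen, N8 and C9; N8 bears the former H9 beside C5 and the saturated carbon with its methyl and amino groups; C9 bears the methylene end and its methyl group, with C5 where H9 stood. Counted from the separated molecules: electronic energies, gas phase, geometries from B3LYP-D3(BJ)/def2-SVP throughout. 61.5 kcal/mol at B3LYP/def2-SVP, 56.1 kcal/mol at B3LYP-D3(BJ)/def2-SVP: this step's barrier moves by -5.4 kcal/mol between the two. Its class, 76 steps computed alike, has a median of -4.4 kcal/mol for that change, with eight of ten from -6.0 kcal/mol to -3.3 kcal/mol: this step lies inside that span. Take the barrier at B3LYP/def2-SVP of a next step computed alike and add the median of its class; the barrier at B3LYP-D3(BJ)/def2-SVP should lie within 1.6 kcal/mol of that: eight of ten or more of the counted steps lay inside. Taken as it is, this step's barrier at B3LYP/def2-SVP misses the one at B3LYP-D3(BJ)/def2-SVP by 5.4 kcal/mol; the class's median added gives a sum of 57.1 kcal/mol, 1.0 kcal/mol away: within the allowance. This step belongs to the 76 steps counted.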